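The forecaster pictured an ene-like transfer on seeing the structures, in which a ring sigma bond would play the part of a carbon-carbon double bond.

Which atoms have to change their partners? Partner A is `CC1(N)[CH2:5][CH:7]1[OH:4]`, which bears H4, O4, C5 and C7, and partner B is `[CH2:8]=[CH2:3]`, which bears C3 and C8. The three-membered ring of partner A holds C5, C7 and a quaternary carbon that bears a methyl group and an amino group. The hydroxyl group stands on C7. Partner B has only its two carbons, C3 and C8, joined by a double bond and carrying no substituent. As drawn, C8-H4 and C5-C3 form, O4-H4 and C5-C7 break, C7-O4 rises to a double bond and C3-C8 drops to a single bond. The reacting atoms form a ring of six atoms: H4, O4, C7, C5, C3 and C8. The nitrogen and the methyl carbon take no part in the bonds that change. In the product, the quaternary carbon carries a propyl chain through C5 and an aldehyde group through C7, and the three-membered ring is gone.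

How high a barrier should this step need? The forecaster judged that unactivated ethylene would be a poor partner and would keep the barrier up. It expected the opening of the three-membered ring and the making of the carbonyl group to bring the barrier down somewhat. It reasoned that breaking a ring carbon-carbon bond and stretching the strong hydroxyl bond would limit that relief. From these items it reasoned its way to a single figure for the barrier.

Where on the path should the transition state lie? The forecaster reasoned that the step would be strongly exothermic and that the transition state should be central. It expected the ring bond C5-C7 to be strongly stretched at that point, and it expected O4-H4 to be lengthened with H4 only partly transferred.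

How high is the barrier in the calculation? Unless something else is named, an energy here is an electronic energy at M06-2X/def2-TZVP on geometries from B3LYP-D3(BJ)/def2-SVP in the gas phase, and a barrier is counted from the separated molecules. In the calculation, the barrier in electronic energy above the separated molecules in the gas phase, always with the saddle point and the minima on both sides as optimised at B3LYP-D3(BJ)/def2-SVP, comes to 38.4 kcal/mol at B3LYP-D3(BJ)/def2-SVP, 45.9 kcal/mol at ωB97M-V/def2-TZVP and 46.7 kcal/mol at M06-2X/def2-TZVP. The blind forecast of 33.0 kcal/mol for the barrier in electronic energy above the separated molecules at M06-2X/def2-TZVP//B3LYP-D3(BJ)/def2-SVP in the gas phase came out 13.7 kcal/mol too low.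

What does the climb go into? The electronic distortion energy of partner A at B3LYP-D3(BJ)/def2-SVP in the gas phase, 59.8 kcal/mol, is larger than that of partner B, 13.6 kcal/mol. Once in these shapes, the two partners meet with an electronic interaction energy of -34.9 kcal/mol between the two distorted partners at the transition state at B3LYP-D3(BJ)/def2-SVP in the gas phase.

Which pair of frontier orbitals lies closer in energy? Partner A brings the HOMO of partner A at -5.9 eV at B3LYP-D3(BJ)/def2-SVP and the LUMO of partner A at 1.3 eV at B3LYP-D3(BJ)/def2-SVP. Partner B brings the HOMO of partner B at -7.5 eV at B3LYP-D3(BJ)/def2-SVP and the LUMO of partner B at 0.1 eV at B3LYP-D3(BJ)/def2-SVP. The gap from the HOMO of partner B to the LUMO of partner A at B3LYP-D3(BJ)/def2-SVP, 8.8 eV, is larger than the gap from the HOMO of partner A to the LUMO of partner B at B3LYP-D3(BJ)/def2-SVP, 6.1 eV.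

How far has the hydroxyl bond stretched at the saddle point? The optimised structures have O4-H4 at 0.97 Å at the reactant end of the path and O4-H4 at 1.30 Å at the transition state. The forecast of 1.25 Å for O4-H4 came out 0.05 Å too short, which counts as a hit.

And the ring bond? Along the path it runs from C5-C7 at 1.52 Å at the reactant end of the path to C5-C7 at 1.84 Å at the transition state. The forecast of 2.05 Å for C5-C7 came out 0.21 Å too long.

What of the two bonds that form? The saddle point has C8-H4 at 1.30 Å and C5-C3 at 2.34 Å. The path ends with C8-H4 at 1.10 Å at the product end of the path and C5-C3 at 1.53 Å.

What moves as the system crosses the saddle point? The path has a single stage, and the saddle point has a single imaginary frequency of 1159i cm-1. For the moving hydrogen, of the stretching of the four forming and breaking bonds in the imaginary mode, O4-H4 makes up 52%, and of the stretching of the four forming and breaking bonds in the imaginary mode, C8-H4 makes up 46%. For the two carbon-carbon bonds of those four, of the stretching of the four forming and breaking bonds in the imaginary mode, C5-C7 makes up 2%, and of the stretching of the four forming and breaking bonds in the imaginary mode, C5-C3 makes up 1%.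

What do the bonds carry at the saddle point? By bond order is meant the Wiberg bond order in the IAO basis, by charge the IAO charge, at B3LYP-D3(BJ)/def2-SVP. Among the bonds that form, the bond order of C5-C3 at the transition state, 0.36, is smaller than that of C8-H4, 0.50. Among the bonds that break, the bond order of C5-C7 at the transition state, 0.55, is larger than that of O4-H4, 0.37. The remaining pair carries a C7-O4 bond order of 1.34 at the transition state and a C3-C8 bond order of 1.39. Across the two partners, partner A has given up 0.03 e of charge at the transition state, and partner B has taken up 0.03 e of charge at the transition state.

How far has each bond come? For the pair that forms, C8-H4 stands at 51% of its change in bond order at the transition state, and C5-C3 stands at 35% of its change in bond order. At the transition state, C8-H4 is further along than C5-C3. For the pair that breaks, O4-H4 stands at 56% of its change in bond order at the transition state, and C5-C7 stands at 42% of its change in bond order. Along the path O4-H4 and C5-C7 change together. Turning to the two bonds at H4, at the transition state, O4-H4 and C8-H4 are about equally far along. On average the four forming and breaking bonds stand at 46% of their change in bond order at the transition state, with a synchronicity of 0.89 at the transition state. The blind forecast that the transition state would be central holds: the transition state is central.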